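`[Cl:1][C:9][Cl:8].CC(C)(c1cccc(C#N)c1)[C:4]#[CH:3]`

On one side stands C9, a carbon with two chlorines, Cl1 and Cl8, and nothing else on it: two bonds, no hydrogen, a dichlorocarbene. On the other side stands a terminal alkyne. C3 is the end carbon and bears the one alkyne hydrogen. C4 is the inner carbon and bears a quaternary carbon, which in turn holds two methyl groups and a phenyl ring. The ring has a cyano group meta to the quaternary carbon. None of the atoms of that group is labelled, and none of its bonds changes as drawn. No formal charge appears anywhere on either side.

The reaction as drawn is `[Cl:1][C:9][Cl:8].CC(C)(c1cccc(C#N)c1)[C:4]#[CH:3]>>CC(C)(c1cccc(C#N)c1)[C:4]1=[CH:3][C@@:9]1([Cl:1])[Cl:8]`.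

Now count bonds. C9 has two bonds on the left and four on the right: Cl1, Cl8, C3 and C4. So two bonds form, C9-C3 and C9-C4, and both end on the same pair of alkyne carbons. C3, C4 and C9 therefore close a three-membered ring, and the product is a cyclopropene. C3-C4 is triple on the left and double on the right, and that double bond lies inside the ring. C3 keeps its hydrogen, so no hydrogen moves. C4 keeps its quaternary carbon, and C9 ends as a ring carbon bearing both chlorines. Nothing leaves: every atom on the left turns up on the right, so this is a plain addition of two partners into one molecule. The two alkyne carbons are unlike, with a hydrogen on C3 and the quaternary carbon on C4, so the two new bonds end on different kinds of carbon.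

How high is the barrier for this step?

Each number in a solvent rests on single points at the gas-phase geometries, in electronic energy at B3LYP-D3(BJ)/def2-SVP, and is set against the gas phase; the barrier is counted from the complex of the two partners; up to 0.5 kcal/mol counts as about the same.

The calculation gives this step a barrier of 3.1 kcal/mol in the gas phase.

C9 is the atom that both new bonds share.

Acetonitrile raises the barrier by 0.1 kcal/mol in the conductor-like model and lowers it by 0.6 kcal/mol in SMD: the first counts as about the same as in the gas phase.

C3 and C4 are the other ends of those bonds.

Toluene raises the barrier by 0.1 kcal/mol in the conductor-like model and lowers it by 0.7 kcal/mol in SMD: the first counts as about the same as in the gas phase.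

Acetonitrile and toluene leave the barrier about where the other does, 0.0 kcal/mol apart, both in the conductor-like model.

Charges are IAO charges.

The labelled atoms are the carbene carbon C9 with its chlorines Cl1 and Cl8 and the two alkyne carbons C3 and C4; at them C9-C3 and C9-C4 form, and C3-C4 goes from a triple to a double bond.

At the transition state the labelled atoms bear 0.16 e less charge, signs aside, than at the reactant end of the path.

In every 100 steps computed alike whose labelled atoms bear over 0.10 e less charge, signs aside, at the transition state, acetonitrile in the conductor-like model lowers the barrier in 31, raises it in 34 and leaves it about the same in 35: this step belongs to the 35 with about the same barrier; in SMD acetonitrile lowers this step's barrier.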